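Let us begin with what holds still: the imidazole, the cyanobenzyl arm on its nitrogen, the methylene link to the indole nitrogen and every ring keep their places on both sides of this step. We draw the whole molecule: `c1c2[c:4]([cH:8]cc1)[c:7](-[c:2]1[c:5]([C:10]#N)c3c(c[cH:3]1)n(Cc1cncn1Cc1ccc(C#N)cc1)cc3)[cH:6]cc2`. The moving part is C2-C7, which joins the six-membered ring of the indole to the naphthalene, and we note that the imidazole and the cyanobenzyl arm sit several bonds away from it. No bond forms or breaks: this is a turn around the bond that joins two aromatic rings, by way of the flat form. Around C2-C7, C4 belongs to a fused ring, C6 bears a hydrogen, C5 bears a cyano group and C3 bears a hydrogen. Behind both energies and geometries stands OrbMol v2, a neural network potential.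

The forecaster read the drawing and judged this flat form the gentler passage, with the nitrile sliding past H6 and H3 meeting the peri hydrogen H8. The forecaster reasoned that the contact between H3 and H8 alone cost about what flattening a phenylnaphthalene costs. The nitrile was slim, the forecaster thought, yet its carbon sat near H6 and could not lean away freely, because the five-membered ring of the indole and its hydrogen buttressed it from the other side. The forecaster allowed that bending of the nitrile, splaying at C2 and C7 and some puckering of the rings would relieve part of the load, and that conjugation lost at the twisted minimum would be partly repaid in the flat form. The distant imidazole and cyanobenzyl arm were given little part beyond minor dispersion contact. At the start, the forecaster pictured the rings strongly twisted, though short of square, with the peri hydrogen and the nitrile pushing together.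

Now we turn to the numbers. Energies are gas-phase electronic energy, counted from the starting minimum. We write a barrier of 18.6 kcal/mol on the board. The path began from one starting conformer. End minus start is 0.9 kcal/mol, too little to call one the lower. Next we mark the nitrile on C5, with C10 as its carbon, along with the hydrogens H6, H3 and H8, and we walk to the top of the path. At the transition state C5 faces C6 and C3 faces C4. Where C5 passes C6, C10···H6 closes to 2.11 Å in the transition state. Where C3 passes C4, H3···H8 closes to 1.66 Å in the transition state. We step back and read the ring planes and the torsion together. The angle between the two ring planes reads 12° at the saddle, against about 55° at the start and about 60° at the end. At the saddle point the torsion C5-C2-C7-C4 comes to 165°. Then we check the bond itself and the angle at C2. C2-C7 is 1.49 Å at the start, 1.50 Å at the transition state and 1.49 Å at the end. At the start the angle C3-C2-C7 is 120°, at the saddle point 123°, at the end 120°. The potential was fitted to ωB97M-V with def2-TZVPD. What happens to the forecast on the energy? On the barrier the forecaster offered 13.0 kcal/mol, which is 5.6 kcal/mol too low. How does its geometry fare? The forecast of 72° for the twist at the start was about 17° too wide. A second flat form, C5 beside C4, was left out.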